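`C/[N:1]=[C:7](\N)[C@@:2](C)(O)[C:6]#N`

Let us draw the ring on the board before anything else. The reacting atoms are N1, C7, C2 and C6, and at the transition state they form a ring of four atoms. In the reactant `C/[N:1]=[C:7](\N)[C@@:2](C)(O)[C:6]#N`, three sides of that ring are already bonds: N1 is doubly bonded to C7, C7 is singly bonded to C2, and C2 carries C6, the carbon of the cyano group. The fourth side, between N1 and C6, is open.

Now the product, `C[N:1]([C:6]#N)/[C:7](N)=[C:2](\C)O`. The cyano group sits on N1, which keeps its methyl group. So N1-C6 forms and C2-C6 breaks. As drawn, C7-N1 drops to a single bond, and C2-C7 rises to a double bond. The amino group stays on C7, and the methyl and hydroxyl groups stay on C2. What we have, then, is a cyano group that leaves one carbon and arrives on a nitrogen two atoms away, while the double bond shifts across C7.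

We can put three questions on the board. Does the cyano carbon let go of C2 while it takes hold of N1, or does one of the two events come ahead of the other? Where on the path does the transition state lie? And how high is the climb?

Two conventions are needed before we walk along the path. On the electronic bookkeeping, by bond order is meant the Wiberg bond order in the IAO basis, by charge the IAO charge. On the energies, the level is B3LYP-D3(BJ)/def2-SVP in the gas phase and the energies are given in electronic energy, unless something else is named; a barrier is counted from the minimum at the reactant end of the path.

We begin with the sequence of the two bonds to the cyano carbon, and here along the path N1-C6 changes before C2-C6.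

Next we go to the top of the path and look at C6 there, at how it stands to each of its two partners in the ring. In the computed path, 66% into the stretch of the path in which the bonds change, the electronic energy at B3LYP-D3(BJ)/def2-SVP in the gas phase stands at 56.7 kcal/mol above the minimum at the reactant end of the path; N1-C6 is 1.46 Å long (bond order 0.89), C2-C6 is 1.94 Å long (0.46). As for the place of the saddle point, the transition state comes at 66% of the stretch of the path in which the bonds change.

That brings us to the height. The path itself shows a barrier of 56.7 kcal/mol in electronic energy above the minimum at the reactant end of the path at B3LYP-D3(BJ)/def2-SVP in the gas phase. On the same geometries, the second method gives a barrier of 61.4 kcal/mol in electronic energy above the minimum at the reactant end of the path at ωB97M-V/def2-TZVP//B3LYP-D3(BJ)/def2-SVP in the gas phase.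

What remains is the far side of the top. There we look at the same two distances again, and at the energy of the molecule once the cyano group has settled on its new atom. Near the product end of the stretch, 98% into the stretch of the path in which the bonds change, the electronic energy at B3LYP-D3(BJ)/def2-SVP in the gas phase stands at 43.4 kcal/mol above the minimum at the reactant end of the path; N1-C6 is 1.35 Å long (bond order 1.13), C2-C6 is 2.36 Å long (0.07).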